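`[CH2:3]=[S+:1][O-:7].C[C:8](C)=[CH:2]C=O>>C[C:8]1(C)[O:7][S:1][CH2:3][C@@H:2]1C=O`

`[CH2:3]=[S+:1][O-:7].C[C:8](C)=[CH:2]C(=O)C(F)(F)F>>C[C:8]1(C)[O:7][S:1][CH2:3][C@H:2]1C(=O)C(F)(F)F`

Read from left to right, both reactions drawn here are of one class: each is a 1,3-dipolar cycloaddition of a sulfine (a thiocarbonyl oxide) to an alkene.

Both the formyl member and the trifluoroacetyl member start from the same small sulfine, a chain of carbon, sulfur and oxygen: the methylene carbon C3 is double-bonded to S1, and S1 carries O7, with a positive charge drawn on sulfur and a negative one on oxygen. Both also use the same alkene skeleton: C8 carries two methyl groups, and C2 carries one hydrogen and a carbonyl group. Two bonds form, C3-C2 and O7-C8. The methylene carbon of the sulfine joins the alkene carbon that bears the hydrogen, and the sulfine oxygen joins the carbon that bears the two methyl groups. No bond breaks as drawn. C3-S1 drops to a single bond, and C2-C8 drops to a single bond. The one change between the members is the group on C2: a formyl group in the formyl member, and a trifluoroacetyl group in the trifluoroacetyl member, with a trifluoromethyl group in place of the formyl hydrogen. That group sits directly on C2, an atom that takes a new bond. Each product is a saturated ring of five atoms, running O7, S1, C3, C2, C8, with the drawn charges gone.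

Electronic energy and the gas phase hold for every barrier here; either member's barrier starts from the separated molecules; both levels are asked on one set of geometries, optimised at B3LYP-D3(BJ)/def2-SVP; no lower barrier is named where the two lie within 1.0 kcal/mol.

The formyl member comes to a barrier of 15.2 kcal/mol at B3LYP/def2-SVP, the trifluoroacetyl member to one of 14.2 kcal/mol: the two lie 1.0 kcal/mol apart, too close to call.

At B3LYP-D3(BJ)/def2-SVP, the formyl member has a barrier of 6.4 kcal/mol and the trifluoroacetyl member one of 4.8 kcal/mol; the gap is 1.6 kcal/mol, and the lower barrier is the trifluoroacetyl member's.

The formyl member's barrier moves by -8.8 kcal/mol from B3LYP/def2-SVP to B3LYP-D3(BJ)/def2-SVP, the trifluoroacetyl member's by -9.4 kcal/mol; taken as the trifluoroacetyl member's barrier less the formyl member's, the gap is -1.0 kcal/mol at B3LYP/def2-SVP and -1.6 kcal/mol at B3LYP-D3(BJ)/def2-SVP, a move of 0.6 kcal/mol.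

Taking the counted pairs of the class together, 436 pairs of 356 reactions, the same change of level moves a barrier by 10.2 kcal/mol in the median and a pair's gap by 0.6 kcal/mol, sizes without sign; eight of ten gaps move by 1.1 kcal/mol or less; the order that is called at B3LYP/def2-SVP, in 280 pairs, stands at B3LYP-D3(BJ)/def2-SVP in 250, is turned round in none and is too close to call in 30; this pair is one of those counted.

Turning to a further pair of the class, the gap at B3LYP-D3(BJ)/def2-SVP is estimated as the gap at B3LYP/def2-SVP, plus or minus 1.1 kcal/mol in eight cases of ten; the barriers themselves move at least twice as far: 10.2 kcal/mol in the median against 0.6 kcal/mol; what is counted is how the change of level carries through a pair, not the error of either level.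

Worked on this pair: a move of 0.6 kcal/mol, within the 1.1 kcal/mol that eight of ten keep; and an order that cannot be called at B3LYP/def2-SVP is called at B3LYP-D3(BJ)/def2-SVP: the lower barrier is the trifluoroacetyl member's.

How often such an estimate holds was counted on some computed cases of the class; for further cases it may hold less often.

A basis as small as def2-SVP describes oxidised sulfur poorly. The barriers are better taken from ωB97M-V/def2-TZVP, which on the same geometries gives 16.4 kcal/mol for the formyl member and 15.5 kcal/mol for the trifluoroacetyl member.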